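The opening thought falls on the drawn step, `FC(F)(F)[C:9]([CH:3]=[C:1]=[O:7])=[O:5].C=C[CH:10]=[O:8]>>C=C[C@@H:10]1[O:5][C:9](C(F)(F)F)=[CH:3][C:1](=[O:7])[O:8]1`. The forecaster pictured a ring closure with O5, C9, C3 and C1 as the four-atom part and O8 and C10 as the two-atom part. As drawn, from left to right, this step is a [4+2] cycloaddition of an alpha-oxoketene with a carbonyl compound to a 1,3-dioxin-4-one. Partner A is `[O:7]=[C:1]=[CH:3][C:9](=[O:5])C(F)(F)F`, which bears C1, C3, O5, O7 and C9, and partner B is `C=C[CH:10]=[O:8]`, which bears O8 and C10.

In partner A, C1 carries O7 and is joined to C3, and C3 is joined to C9, which bears O5 and the trifluoromethyl group. In partner B, the aldehyde carbon C10 carries O8 and a vinyl group. Two bonds form, O5-C10 and C1-O8. On the way, C9-C3 rises to a double bond, while O5-C9, C3-C1 and C10-O8 each drop to a single bond. The product as drawn is a six-membered ring with two oxygens in it, the trifluoromethyl group on its carbon-carbon double bond and the vinyl group on its saturated carbon. C1 stays bound to O7 and ends up bound to O8 as well, and C10 ends up bound to both O5 and O8.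

The forecaster judged C1 the most electrophilic site present because the cumulated carbonyl, the acyl group and the trifluoromethyl group should all pull electron density from it. O8 was thought to be a weak but competent nucleophile, so C1-O8 should develop first. O5-C10 was expected to trail because the trifluoromethyl group should deactivate the ketone oxygen O5, and the conjugating vinyl group should temper the electrophilicity of C10. The forecaster reasoned that the ketene could form its bonds without serious distortion. It expected the strong activation of the ketene to ease the climb further, and it expected the cost of organizing two molecules to count against that. The forecaster reasoned that one bond would be advanced, that the other would be barely begun and that the ring would still be open. It concluded that the transition state would be central.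

Now the optimised saddle point. Its structure shows C1-O8 at 1.97 Å at the transition state. The forecast of 1.85 Å for C1-O8 came out 0.12 Å too short, which counts as a hit. The other forming bond appears as O5-C10 at 2.38 Å. The forecast of 2.35 Å for O5-C10 came out 0.03 Å too short, which counts as a hit. The product structure has C1-O8 at 1.38 Å at the product end of the path and O5-C10 at 1.44 Å.

The next question is how far the bonding has moved. The charges are IAO charges and the bond orders are of Wiberg's kind, in the IAO basis, at B3LYP-D3(BJ)/def2-SVP. The saddle point carries C1-O8 with a bond order of 0.28 at the transition state and O5-C10 with a bond order of 0.09. Within the frame of partner A it has C9-C3 with a bond order of 1.22, O5-C9 with a bond order of 1.67 and C3-C1 with a bond order of 1.42. The carbonyl of partner B stands as C10-O8 with a bond order of 1.67. As a share of the whole path, C1-O8 has covered 28% of the way to its product bond order, and O5-C10 has covered 9% of the way to its product bond order. On average the two forming bonds stand at 18% of their change in bond order, and the calculation assigns a synchronicity of 0.49 at the transition state. The blind forecast that the transition state would be central does not hold: the transition state is early.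

Next come the orbitals of the separate molecules. Partner A has the HOMO of partner A at -7.9 eV at B3LYP-D3(BJ)/def2-SVP and the LUMO of partner A at -2.3 eV at B3LYP-D3(BJ)/def2-SVP. Partner B has the HOMO of partner B at -7.1 eV at B3LYP-D3(BJ)/def2-SVP and the LUMO of partner B at -2.0 eV at B3LYP-D3(BJ)/def2-SVP. Of the two pairings, the gap from the HOMO of partner B to the LUMO of partner A at B3LYP-D3(BJ)/def2-SVP, 4.9 eV, is smaller than the gap from the HOMO of partner A to the LUMO of partner B at B3LYP-D3(BJ)/def2-SVP, 6.0 eV. Charge passes between the molecules at the saddle point: partner B has given up 0.17 e of charge at the transition state, and partner A has taken up 0.17 e of charge at the transition state. At the atoms of the new bond to C1, the path runs from -0.40 e on O8 at the reactant end of the path to -0.35 e on O8 at the transition state, and from 0.53 e on C1 at the reactant end of the path to 0.49 e on C1 at the transition state.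

What remains is the energy of the step. Barriers are counted from the complex of the two partners; unless something else is named they are given in free energy (harmonic, 1 atm), in the gas phase, at ωB97M-V/def2-TZVP//B3LYP-D3(BJ)/def2-SVP. The cost of reaching the saddle-point shapes comes in first: the electronic distortion energy of partner B at B3LYP-D3(BJ)/def2-SVP in the gas phase, 1.0 kcal/mol, is smaller than that of partner A, 14.0 kcal/mol. Against that cost stands an electronic interaction energy of -18.4 kcal/mol between the two distorted partners at the transition state at B3LYP-D3(BJ)/def2-SVP in the gas phase. Over the whole step, the calculation arrives at a -13.2 kcal/mol reaction energy in free energy (harmonic, 1 atm) between the minima at the two ends of the path at ωB97M-V/def2-TZVP//B3LYP-D3(BJ)/def2-SVP in the gas phase. For the climb itself, the barrier in free energy (harmonic, 1 atm) above the complex of the two partners in the gas phase, always with the saddle point and the minima on both sides as optimised at B3LYP-D3(BJ)/def2-SVP, comes to 7.0 kcal/mol at B3LYP-D3(BJ)/def2-SVP, 11.7 kcal/mol at M06-2X/6-311+G(d,p), 11.3 kcal/mol at ωB97X-D/6-311+G(d,p), 11.1 kcal/mol at ωB97X-D/def2-TZVP and 10.5 kcal/mol at ωB97M-V/def2-TZVP. The blind forecast of 16.0 kcal/mol for the barrier in free energy (harmonic, 1 atm) above the complex of the two partners at ωB97M-V/def2-TZVP//B3LYP-D3(BJ)/def2-SVP in the gas phase came out 5.5 kcal/mol too high.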